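The groups on and beside the reacting atoms can be read directly from the reaction as drawn: `C[Si](C)(C)O[C:3]1=[CH:7][C:9](=[O:10])[C:6](=[O:2])[N:8]1C>>C[Si](C)(C)O/[C:3](=[N:8]\C)[CH:7]=[C:9]=[O:10].[C-:6]#[O+:2]`. The reactant `CN1C(=O)C(=O)C=C1O[Si](C)(C)C` stands on the left, and `C/N=C(/C=C=O)O[Si](C)(C)C` and `[C-]#[O+]` stand on the right. The step drawn here, read from left to right, is a loss of carbon monoxide from a pyrrole-2,3-dione to an imidoylketene.

Take the reactant atom by atom. Its ring has five members: N8, C3, C7, C9 and C6 in order around, with C6 bonded back to N8. N8 carries a methyl group. C3 carries a trimethylsilyloxy group, attached through its oxygen, and is doubly bonded to C7. C7 carries one hydrogen and stands next to C9. C9 and C6 are neighbouring carbonyl carbons, C9 with O10 and C6 with O2. C6 bears no group beyond O2, and its two other bonds run to N8 and to C9.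

Two bonds break in this step, N8-C6 and C6-C9. The drawn products contain no bond between atoms that were unbonded in the reactant. Both breaking bonds end at C6, and this atom leaves the ring with O2 still attached. These two atoms make up the carbon monoxide on the right of the arrow, where C6-O2 rises to a triple bond.

The remaining ring atoms open into a chain that runs from N8 through C3 and C7 to C9 and ends in O10. Along this chain the drawn bonds change places. N8-C3 rises to a double bond. C7-C3 drops to a single bond. C9-C7 rises to a double bond. O10 stays on C9, which stands between C7 and O10 with a double bond to each of them.

The groups on the chain are those of the reactant. The methyl group remains on N8, the trimethylsilyloxy group on C3 and the hydrogen on C7. In the product, C3 holds the trimethylsilyloxy group, the double bond to N8 and the single bond to C7. C7 lies between C3 and the ketene carbon C9, and N8 now has two neighbours, its methyl carbon and C3.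

How far a bond has come means the share that it has made of its change in Wiberg bond order between the path's two ends; energies are electronic, at B3LYP-D3(BJ)/def2-SVP, in the gas phase, counted from the minimum at the reactant end of the path. This step's barrier is 44.8 kcal/mol and its reaction energy +37.1 kcal/mol. At the saddle point N8-C6 measures 2.11 Å (bond order 0.31) and C6-C9 measures 2.32 Å (bond order 0.22). At the saddle point the two breaking bonds have come 75% of their way on the mean; its class, 49 steps computed alike, has a median of 75%, with eight of ten from 71% to 78%: this step lies inside that span. These steps split at their median reaction energy, +39.7 kcal/mol: the less uphill half has its saddle points at a median of 73%, the other half at 75%: in this class the bonds have come less far at the saddle points of the less uphill steps; this step is of the less uphill half. Over 87 classes computed alike the classes' saddle points lie at a median of 27% in the most downhill third of the classes, by their median reaction energies (-107.9 kcal/mol to -31.5 kcal/mol), of 39% in the middle third and of 51% in the third at the uphill end (-9.5 kcal/mol to +39.7 kcal/mol); this step's class, at +39.7 kcal/mol, stands in the last third; for related steps textbooks know this direction, the more downhill the earlier the saddle point, as the Hammond postulate. On a next step of this step's class allow for 4 points to either side of the class's median: eight of ten or more of its steps lie within that; less far the less uphill that next step is. This step's reaction energy is better taken from ωB97M-V/def2-TZVP, which on the same geometries gives +28.4 kcal/mol. At ωB97M-V/def2-TZVP the median reaction energy for this step's class would be about +31 kcal/mol in place of +39.7 kcal/mol.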